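`CCC/[C:8](C)=[S+:7]/[O-:6].C[C:3]#[C:9]C(F)(F)F`

Let's start with what you can read off the drawn structures. Look at C8: it carries a methyl group and a propyl group, and it is doubly bonded to S7, which holds O6. Now look at the triple bond. C3 at one end carries a methyl group, and C9 at the other carries a trifluoromethyl group. Here is the reaction as drawn: `CCC/[C:8](C)=[S+:7]/[O-:6].C[C:3]#[C:9]C(F)(F)F>>CCC[C@:8]1(C)[S:7][O:6][C:3](C)=[C:9]1C(F)(F)F`. As drawn, from left to right, this step is a 1,3-dipolar cycloaddition of a sulfine (a thiocarbonyl oxide) to an alkyne.

What changes? C8-C9 is a new bond, and so is O6-C3, so a ring of five atoms closes through C8, S7, O6, C3 and C9. C8-S7 drops to a single bond, and C3 and C9 are joined by a double bond in the product. At the saddle point the reacting atoms form a ring of five atoms.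

Where was that saddle point found? It was optimised at B3LYP-D3(BJ)/def2-SVP in the gas phase, together with the minima on both sides, and every other level you meet today is a single point on those geometries. Two questions are open. How high is the barrier at each level? And what does the reaction energy come to?

A word on the counting: barriers are counted from the separated molecules; unless something else is named they are given in electronic energy, in the gas phase, at B3LYP-D3(BJ)/def2-SVP. Start at the geometry's own level. The calculation gives a barrier in electronic energy above the separated molecules at B3LYP-D3(BJ)/def2-SVP in the gas phase that comes to 9.6 kcal/mol. Across the whole step you have a reaction energy in electronic energy between the separate, relaxed molecules of the two sides at B3LYP-D3(BJ)/def2-SVP in the gas phase that comes to -64.6 kcal/mol.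

Now keep the functional and change the basis set. What do you get? You have a barrier in electronic energy above the separated molecules at B3LYP-D3(BJ)/def2-TZVP//B3LYP-D3(BJ)/def2-SVP in the gas phase that comes to 18.9 kcal/mol. And the shift? Going from B3LYP-D3(BJ)/def2-SVP to B3LYP-D3(BJ)/def2-TZVP//B3LYP-D3(BJ)/def2-SVP, in electronic energy in the gas phase, raises the barrier, counted from the separated molecules, by 9.3 kcal/mol. The whole step comes with a reaction energy in electronic energy between the separate, relaxed molecules of the two sides at B3LYP-D3(BJ)/def2-TZVP//B3LYP-D3(BJ)/def2-SVP in the gas phase that comes to -44.0 kcal/mol.

Next, put a different functional on that same basis set. How high is the barrier here? The saddle point carries a barrier in electronic energy above the separated molecules at M06-2X/def2-TZVP//B3LYP-D3(BJ)/def2-SVP in the gas phase that comes to 21.1 kcal/mol. What is the shift? Going from B3LYP-D3(BJ)/def2-SVP to M06-2X/def2-TZVP//B3LYP-D3(BJ)/def2-SVP, in electronic energy in the gas phase, raises the barrier, counted from the separated molecules, by 11.5 kcal/mol. For the whole step you find a reaction energy in electronic energy between the separate, relaxed molecules of the two sides at M06-2X/def2-TZVP//B3LYP-D3(BJ)/def2-SVP in the gas phase that comes to -51.6 kcal/mol.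

One more functional remains, with two basis sets. Take the first of the two. The calculation has a barrier in electronic energy above the separated molecules at ωB97X-D/def2-TZVP//B3LYP-D3(BJ)/def2-SVP in the gas phase that comes to 23.7 kcal/mol. Against your starting point, going from B3LYP-D3(BJ)/def2-SVP to ωB97X-D/def2-TZVP//B3LYP-D3(BJ)/def2-SVP, in electronic energy in the gas phase, raises the barrier, counted from the separated molecules, by 14.1 kcal/mol. The step as a whole shows a reaction energy in electronic energy between the separate, relaxed molecules of the two sides at ωB97X-D/def2-TZVP//B3LYP-D3(BJ)/def2-SVP in the gas phase that comes to -49.1 kcal/mol.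

Last comes the other basis set. Here you get a barrier in electronic energy above the separated molecules at ωB97X-D/6-311+G(d,p)//B3LYP-D3(BJ)/def2-SVP in the gas phase that comes to 17.3 kcal/mol. And its shift? Going from B3LYP-D3(BJ)/def2-SVP to ωB97X-D/6-311+G(d,p)//B3LYP-D3(BJ)/def2-SVP, in electronic energy in the gas phase, raises the barrier, counted from the separated molecules, by 7.7 kcal/mol. The step closes with a reaction energy in electronic energy between the separate, relaxed molecules of the two sides at ωB97X-D/6-311+G(d,p)//B3LYP-D3(BJ)/def2-SVP in the gas phase that comes to -59.9 kcal/mol.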